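Notes to self on this pair. The dipole `C/[N:4]=[N+:3](\C)[N-:9]C` is a chain of three nitrogens: N4 and N3 each carry a methyl group, N3 has the formal positive charge, and the terminal N9, with the formal negative charge, carries the third methyl. In `C/[N:4]=[N+:3](\C)[N-:9]C(=O)OC` the group on N9 is a methoxycarbonyl group instead, and everything else stays as drawn. The partner in both is `[CH:5]#[C:1]CF`, with a fluoromethyl group on C1 and a hydrogen on C5. The reaction for the methyl member is `C/[N:4]=[N+:3](\C)[N-:9]C.FC[C:1]#[CH:5]>>C[N:4]1[N:3](C)[N:9](C)[C:1](CF)=[CH:5]1`. Two bonds form, N4-C5 and N9-C1, and the product ring has five atoms. So the change sits directly on an atom that takes up a new bond.

From the structures the forecaster reasoned that the filled orbital of the dipole meeting the empty orbital of the alkyne would be the main interaction. It expected an ester on N9 to pull density out of the terminal lone pair and weaken that interaction. It also argued that the ester would stabilise the free dipole, and that this stabilisation would be partly given up as N9 bent and bonded to C1. It thought a methyl group would leave N9 as nucleophilic as possible. The forecaster concluded that the methyl member should have the lower barrier, and it guessed the size of the gap as well.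

Energies are given in electronic energy at ωB97M-V/def2-TZVP//B3LYP-D3(BJ)/def2-SVP in the gas phase, unless something else is named, and a barrier is counted from the separated molecules. The blind forecast that the methyl member would have the lower barrier does not hold: the barrier in electronic energy above the separated molecules at ωB97M-V/def2-TZVP//B3LYP-D3(BJ)/def2-SVP in the gas phase for the methyl member, 23.9 kcal/mol, is higher than that for the methoxycarbonyl member, 11.1 kcal/mol. As for the size of the difference, the blind forecast of 3.0 kcal/mol for the gap by which the methyl member would lie below the other, both barriers taken in electronic energy above the separated molecules at ωB97M-V/def2-TZVP//B3LYP-D3(BJ)/def2-SVP in the gas phase, came out 15.8 kcal/mol too large. Going from one member to the other, the barrier in electronic energy above the separated molecules at ωB97M-V/def2-TZVP//B3LYP-D3(BJ)/def2-SVP in the gas phase of the methoxycarbonyl member lies 12.8 kcal/mol below that of the methyl member. A second pair of barriers sits beside these: the barrier in electronic energy above the separated molecules at B3LYP-D3(BJ)/def2-SVP in the gas phase for the methoxycarbonyl member, 4.1 kcal/mol, is lower than that for the methyl member, 19.2 kcal/mol.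

Now the end of the path, the two ring products. The reaction energy in electronic energy between the separate, relaxed molecules of the two sides at ωB97M-V/def2-TZVP//B3LYP-D3(BJ)/def2-SVP in the gas phase for the methyl member, -56.3 kcal/mol, is higher than that for the methoxycarbonyl member, -66.0 kcal/mol.

On to the transition states. The bond orders are of Wiberg's kind, in the IAO basis, at B3LYP-D3(BJ)/def2-SVP. The two members are about the same in the N4-C5 distance, the share of its change in bond order that N4-C5 has made and the share of its change in bond order that N9-C1 has made, all at the transition state. The transition state is early in both members.

Each member's two new bonds, one member at a time. Within the methyl member, N4-C5 at the transition state of the methyl member, 2.03 Å, is shorter than N9-C1, 2.31 Å. Within the methoxycarbonyl member, N9-C1 at the transition state of the methoxycarbonyl member, 2.25 Å, is longer than N4-C5, 2.04 Å.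

The group that was swapped sits on N9. The bond to ask about across the pair is N9-C1. N9-C1 at the transition state of the methoxycarbonyl member, 2.25 Å, is shorter than that bond at the transition state of the methyl member, 2.31 Å.

Does the barrier go with the N9-C1 distance at the transition state in this pair?

In this pair the lower barrier in electronic energy above the separated molecules at ωB97M-V/def2-TZVP//B3LYP-D3(BJ)/def2-SVP in the gas phase goes with the shorter N9-C1 distance at the transition state.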